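Which bonds are made and broken in the step `C[C@:9]1(c2ccccc2Cl)[CH2:1][C:7](=O)[O:6]1>>C[C:9](c1ccccc1Cl)=[CH2:1].O=[C:7]=[O:6]`, and what stands at the reacting atoms?

The step drawn here, read from left to right, is a loss of carbon dioxide from a beta-lactone ([2+2] cycloreversion to an alkene).

C1-C7 and C9-O6 are the two bonds that break. C1-C9 rises to a double bond and O6-C7 rises to a double bond; these are the new bonds of the product side, each between atoms that are already neighbours in the reactant. The reactant `C[C@:9]1(c2ccccc2Cl)[CH2:1][C:7](=O)[O:6]1` is a single molecule with a four-membered ring of three carbons and one oxygen. In that ring, C9 is joined to O6 and to C1, C1 is a methylene carbon joined to C7, and C7 is the carbonyl carbon, which carries a doubly bonded oxygen outside the ring and a single bond to O6. C9 also bears a methyl group and a phenyl ring with a chlorine on the ring carbon next to the point of attachment, and it is the one stereocentre drawn. The product side has two molecules. One is the alkene `[CH2:1]=[C:9](C)c1ccccc1Cl`, where C1 is a methylene end and C9 holds the methyl group and the chlorophenyl ring and has no stereo mark. The other is carbon dioxide `O=[C:7]=[O:6]`, made of C7, O6 and the former carbonyl oxygen.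

Electronic energies in the gas phase are used throughout; by reaction energy is meant the difference between the separate, relaxed molecules of the two sides; the geometries come from B3LYP-D3(BJ)/def2-SVP and stay the same at both levels. At B3LYP/def2-SVP this step's reaction energy is -10.3 kcal/mol; at B3LYP-D3(BJ)/def2-SVP it is -5.7 kcal/mol; that is a shift of +4.6 kcal/mol. Within the class, over 172 counted steps, the same change of level shifts the reaction energy by +4.2 kcal/mol in the median, by +3.4 kcal/mol to +4.8 kcal/mol in eight of ten; among those counted, this step lies inside that span. As to a further step of the class, the class's rule gives that step's reaction energy at B3LYP-D3(BJ)/def2-SVP as the one at B3LYP/def2-SVP plus 4.2 kcal/mol, give or take 0.8 kcal/mol (how far that span reaches from its median); what the margin covers is the shift's spread among the counted steps, not the error of either level. Worked on this step, -10.3 kcal/mol plus 4.2 kcal/mol makes -6.1 kcal/mol; at B3LYP-D3(BJ)/def2-SVP the calculation gives -5.7 kcal/mol; the difference, 0.4 kcal/mol, is inside the margin.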